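`C[O:6][C:1](C)(O)[C:3](C)(C)[OH:9]`

C1-O9 and C3-O6 have to be made and C1-O6 and C3-O9 have to be broken in `C[O:6][C:1](C)(O)[C:3](C)(C)[OH:9]>>C[O:6][C:3](C)(C)[C:1](C)(O)[OH:9]`: what is this step, and what does the choice of calculation do to its barrier?

The class of this step gathers steps that start from one molecule, drawn from two public data sets and recomputed alike, in each of which, as here, two carbon-oxygen bonds form and two carbon-oxygen bonds break. The sorting looks at the changing bonds and at which of them share an atom, at nothing beyond in the molecule; the members hold up to 9 non-hydrogen atoms.

Take the reactant as drawn: an open chain built on the bond between C1 and C3. On C1 sit a methyl group, a hydroxyl group whose oxygen carries no label, and the methoxy oxygen O6, which bears the remaining methyl group of the molecule. On C3 sit two methyl groups and the hydroxyl oxygen O9. All four bonds of C1 and all four bonds of C3 go to carbon or oxygen, and the atoms that react are these two carbons and these two oxygens. At the saddle point the reacting atoms form a ring of four atoms. What is new in the product is the pair of bonds C3-O6 and C1-O9: C3 now bears the methoxy group beside its two methyl groups, and C1 bears two hydroxyl groups beside its methyl group.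

The geometries come from B3LYP-D3(BJ)/def2-SVP; the barriers, electronic energies in the gas phase, count from the minimum at the reactant end of the path. From B3LYP/def2-SVP to B3LYP-D3(BJ)/def2-SVP this step's barrier goes from 79.6 kcal/mol to 78.5 kcal/mol: by -1.1 kcal/mol. Its class, 127 steps computed alike, has a median of -0.3 kcal/mol for that change, with eight of ten from -0.6 kcal/mol to 0.0 kcal/mol: this step lies under the lower end of that span. In the median the class hardly moves, by -0.3 kcal/mol: what matters is the allowance; what carries over to a next step computed alike is the barrier at B3LYP/def2-SVP plus the class's median, with an allowance of 0.3 kcal/mol, as an estimate of the barrier at B3LYP-D3(BJ)/def2-SVP: the sum lay that near in eight of ten or more of the steps counted. This step's own two misses: 1.1 kcal/mol with nothing added, 0.8 kcal/mol with the median added (79.3 kcal/mol against 78.5 kcal/mol); the second is outside the allowance. This step is itself among the 127 steps counted.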